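Let us begin at the reactant end of the path, with the two molecules and the arrow between them on the board: `C=C[C:8]#[N+:6][O-:9].CSC1=CC(=O)[CH:7]=[CH:4]C1=O>>C=C[C:8]1=[N:6][O:9][C@H:7]2C(=O)C=C(SC)C(=O)[C@@H:4]12`. On the left stands a chain of three heavy atoms, C8, N6 and O9. C8 carries a vinyl group and is drawn with a triple bond to N6; N6 bears the positive formal charge and O9 the negative one. Beside it we draw a six-membered ring with two carbonyl groups in it. One ring double bond carries a methylthio group on one of its carbons; the other, C4-C7, carries only hydrogens. The step drawn here, read from left to right, is a 1,3-dipolar cycloaddition of a nitrile oxide to an alkene.

Now we compare the two sides of the arrow. C8 picks up a new bond to C4 and O9 a new bond to C7, so C8-C4 and O9-C7 are the two bonds that form. C4-C7 drops to a single bond. C8-N6 is drawn triple on the left and double on the right. The product as drawn holds a new ring of five atoms, C8, N6, O9, C7 and C4, and that ring shares C4-C7 with the six-membered ring. The vinyl group stays on C8, and the methylthio group and both carbonyl groups are still there on the right.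

Two conventions go up in the corner of the board. Unless the sentence names something else, read every energy as electronic energy at B3LYP-D3(BJ)/def2-SVP in the gas phase and every barrier as measured from the complex of the two partners. In the same corner, bond orders are Wiberg bond orders in the IAO basis and charges are IAO charges.

Now we put a finger on the two pairs of atoms in the new bonds, C8 with C4 and O9 with C7. How far apart do they stand near the start of the stretch in which the bonds change, and where is the energy there? Once 4% of the stretch of the path in which the bonds change lies behind, the electronic energy at B3LYP-D3(BJ)/def2-SVP in the gas phase has come to 7.3 kcal/mol above the complex of the two partners; C8-C4 measures 2.60 Å (bond order 0.05), O9-C7 measures 2.55 Å (0.06).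

Where on this stretch does the transition state lie? 40% of the stretch of the path in which the bonds change lies before the transition state. How far have the bond changes come there? Judged by how far the bond changes have come at the transition state, 30% on average (under 40% early, over 60% late), the transition state is early; the per cent of the stretch says where it lies on the way, which is another measure. And how high does the transition state stand? The saddle point carries a barrier that comes to 14.5 kcal/mol above the complex of the two partners, in electronic energy at B3LYP-D3(BJ)/def2-SVP in the gas phase. Right beside it goes a barrier that comes to 16.6 kcal/mol above the complex of the two partners, in electronic energy at ωB97M-V/def2-TZVP//B3LYP-D3(BJ)/def2-SVP in the gas phase. The path has a single stage.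

Over the top, we look again at C8-C4 and O9-C7: once 50% of the stretch of the path in which the bonds change lies behind, the electronic energy at B3LYP-D3(BJ)/def2-SVP in the gas phase has come to 13.3 kcal/mol above the complex of the two partners; C8-C4 measures 2.04 Å (bond order 0.45), O9-C7 measures 2.14 Å (0.35). At 50% of that stretch the path is not yet at its end: the energy there lies 36.5 kcal/mol above the minimum at the product end of the path. For the whole step the calculation has a reaction energy that comes to -23.2 kcal/mol between the minima at the two ends of the path, in electronic energy at B3LYP-D3(BJ)/def2-SVP in the gas phase. B3LYP-D3(BJ)/def2-SVP puts this step's reaction energy too high: on the same geometries ωB97M-V/def2-TZVP gives -32.9 kcal/mol.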